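`O=[C:1]=[CH2:4].N#C[C:7](=O)[NH2:9]`

Two bonds have to be made, C4-C7 and C1-N9, and one has to be broken, C7-N9. The reactants are the ketene `O=[C:1]=[CH2:4]` and the amide `N#C[C:7](=O)[NH2:9]`; the product is the single molecule `N#C[C:7](=O)[CH2:4][C:1](=O)[NH2:9]`.

What sits on the reacting atoms? C1 is the middle carbon of the ketene, doubly bonded to an oxygen on one side and to the methylene carbon C4 on the other. C7 is a carbonyl carbon that bears a cyano group and the amino nitrogen N9. In the product C4 and C1 stand between C7 and N9, and the double bond C4-C1 drops to a single bond.

What shape does this give the transition state? C4, C7, N9 and C1 are the reacting atoms, and they form a ring of four atoms.

The saddle point and the energies are the RGD1 data set's: electronic energies at B3LYP-D3/TZVP in the gas phase, each side as the set optimised it, each molecule on its own. The set assigned the saddle point to this reaction with a trained classifier and reports no path followed from it at a DFT level. Bond orders (Wiberg, IAO basis) and IAO charges are ours, at B3LYP-D3(BJ)/def2-SVP on the set's geometries.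

How long are the three bonds in that ring? The optimised saddle point shows lengths of 2.08 Å for C4-C7 and 1.63 Å for C1-N9 and 1.58 Å for C7-N9 at the transition state.

How much bonding goes with these lengths? In bond orders, the bond order of C1-N9 at the transition state, 0.70, is larger than that of C4-C7, 0.41. The breaking bond keeps a C7-N9 bond order of 0.75 at the transition state, and the former double bond of the ketene has a C4-C1 bond order of 1.25.

How far has each bond come between the reactant and product pictures? For the two new bonds, C4-C7 has made 41% of its change in bond order, and C1-N9 has made 56% of its change in bond order. For the bond that breaks, C7-N9 has made 39% of its change in bond order.

Does the saddle point look like the reactants or like the product? Over the ring, the three forming and breaking bonds have made 45% of their change in bond order on average at the transition state, and by this measure the saddle point is central.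

How high is the climb? The calculation finds a barrier of 36.9 kcal/mol above the separate reactants.

How do the two sides compare? Setting the product against the reactants yields a reaction energy that comes to -23.1 kcal/mol.

And the way back? Taking the product apart into ketene and amide again meets a 60.0 kcal/mol reverse barrier above the product.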